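In `C[C:6]12O[CH:9]1[C:2](C)(CO)[O:4]2>>C[C:6](O/[CH:9]=[C:2](/C)CO)=[O:4]` the bonds that have to break are C6-C9 and C2-O4, while C2-C9 rises to a double bond and C6-O4 rises to a double bond. A class here gathers steps in which the same bonds change; in this step a carbon-carbon bond breaks, a carbon-oxygen bond breaks, a carbon-carbon single bond becomes a double bond and a carbon-oxygen single bond becomes a double bond; its fellow members are steps that start from one molecule, from two public data sets, recomputed here. The sorting looks at the changing bonds and at which of them share an atom, at nothing beyond in the molecule; the members hold up to 9 non-hydrogen atoms. The reactant is a bicycle of five ring atoms, an epoxide fused to an oxetane, and C6-C9 is the bond that the two rings share. The three-membered ring holds C6, C9 and an unlabelled oxygen; the four-membered ring runs through C6, C9, C2 and O4. C6 bears a methyl group and two oxygens, the unlabelled one and O4. C9 bears one hydrogen and the unlabelled oxygen. C2 bears a methyl group, a hydroxymethyl group and O4. At the saddle point the reacting atoms form a ring of four atoms. The product is an open-chain enol ester with neither ring left. New in it are an acetate group, in which C6 bears O4 as its carbonyl oxygen, and the double bond C2-C9, with the ester oxygen and a hydrogen on C9 and the methyl and hydroxymethyl groups on C2. Barriers from the minimum at the reactant end of the path, in electronic energy, in the gas phase, on geometries optimised at B3LYP-D3(BJ)/def2-SVP. The barrier of this step: 36.6 kcal/mol at B3LYP-D3(BJ)/def2-SVP; 40.1 kcal/mol at ωB97M-V/def2-TZVP; the move, +3.5 kcal/mol. Eight of ten of the 99 steps of its class computed alike show a move between +1.7 kcal/mol and +5.4 kcal/mol, with a median of +3.8 kcal/mol: this step lies inside that span. The barrier at ωB97M-V/def2-TZVP of a next step computed alike is estimated by its barrier at B3LYP-D3(BJ)/def2-SVP with the class's median added, give or take 2.1 kcal/mol: in the class itself that held for eight of ten or more of the steps. With nothing added this step's barriers at B3LYP-D3(BJ)/def2-SVP and at ωB97M-V/def2-TZVP lie 3.5 kcal/mol apart; the class's median added gives a sum of 40.4 kcal/mol, 0.3 kcal/mol away: within the allowance. This step is itself among the 99 steps counted.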